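How high is the barrier for `C[B:4](C)[CH2:6]/[CH:5]=[CH:7]\c1cccc([N+](=O)[O-])c1>>C[B:4](C)[C@@H:7](c1cccc([N+](=O)[O-])c1)[CH:5]=[CH2:6]`, and what does its transition state look like?

The forecaster's first thought on seeing the structures was that the empty orbital on boron should engage the pi system of the chain. As drawn, from left to right, this step is a 1,3-borotropic shift of an allylboron compound.

Let us read the drawing together, slowly. On the left, B4 carries two methyl groups and is bonded to the methylene carbon C6. C6 is bonded to C5, and C5 is double-bonded to C7, which bears the meta-nitrophenyl group. On the right, B4 is bonded to C7, which keeps the ring, and C5 is double-bonded to C6, now a terminal methylene carbon. So B4-C7 forms and B4-C6 breaks, while C5-C7 drops to a single bond and C6-C5 rises to a double bond. Keep your eye on these bonds.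

Now follow the forecaster's thinking. The forecaster pictured the boron moving from C6 to C7 with both boron-carbon bonds partly present at the transition state. The forecaster reasoned that the aryl ring should stabilize a partial negative charge at C7 as the boron approached. It expected the nitro group to strengthen this effect by inductive withdrawal. The forecaster concluded that these effects should lower the barrier a little, compared with a chain that has no aryl group. Against that, the forecaster argued that the product places boron on a secondary benzylic carbon and that the alkene gives up its conjugation with the ring. It expected the product to lie somewhat uphill, and it reasoned that this should push the transition state later along the coordinate. The forecaster expected both boron-carbon distances to stretch well beyond a normal single bond. It reasoned that the forming bond to the aryl-bearing carbon should be a little longer than the breaking one. The forecaster concluded that the transition state should be central, and it guessed a single figure for the barrier.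

Now to the calculation, one thing at a time, beginning with the bond that has to break. The optimised reactant has a B4-C6 distance of 1.60 Å at the reactant end of the path. The saddle point has a B4-C6 distance of 1.85 Å at the transition state, and the forecast of 2.02 Å for B4-C6 was 0.17 Å too long.

The forming bond comes next. The optimised product has a B4-C7 distance of 1.60 Å at the product end of the path. At the saddle point we find a B4-C7 distance of 1.86 Å at the transition state. The forecast of 2.12 Å for B4-C7 was 0.26 Å too long. B4-C7 at the transition state, 1.86 Å, and B4-C6, 1.85 Å, are about the same.

What motion carries the atoms across this point? The structure has a single imaginary frequency of 240i cm-1. Of the stretching of the two forming and breaking bonds in the imaginary mode, B4-C7 makes up 52%, and of the stretching of the two forming and breaking bonds in the imaginary mode, B4-C6 makes up 48%.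

Distances are one measure, and bond orders are another. The charges are IAO charges and the bond orders are of Wiberg's kind, in the IAO basis, at B3LYP-D3(BJ)/def2-SVP. The saddle point shows B4-C7 with a bond order of 0.55 at the transition state and B4-C6 with a bond order of 0.55. Along the chain, the computed structure has C6-C5 with a bond order of 1.30 and C5-C7 with a bond order of 1.22. How far have the bonds come? B4-C7 has covered 59% of the way to its product bond order, and B4-C6 has covered 45% of the way to its product bond order. The two forming and breaking bonds have made 52% of their change in bond order on average. Regarding the position of the saddle point on the path, the blind forecast that the transition state would be central holds: the transition state is central. Along the path the bonds change in one stage.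

The charges are worth a glance too, each beside its starting value. Boron has 0.36 e on B4 at the reactant end of the path and 0.20 e on B4 at the transition state. C6, the carbon that boron is leaving, has -0.39 e on C6 at the reactant end of the path and -0.30 e on C6 at the transition state.

That leaves the energies, which answer the first part of your question. What follows is electronic energy at ωB97M-V/def2-TZVP on geometries from B3LYP-D3(BJ)/def2-SVP in the gas phase wherever nothing else is named, with each barrier counted from the minimum at the reactant end of the path. Between the two ends of the path there is a 3.5 kcal/mol reaction energy in electronic energy between the minima at the two ends of the path at ωB97M-V/def2-TZVP//B3LYP-D3(BJ)/def2-SVP in the gas phase. For the climb itself, the calculation gives a 13.4 kcal/mol barrier in electronic energy above the minimum at the reactant end of the path at ωB97M-V/def2-TZVP//B3LYP-D3(BJ)/def2-SVP in the gas phase. The blind forecast of 13.0 kcal/mol for the barrier in electronic energy above the minimum at the reactant end of the path at ωB97M-V/def2-TZVP//B3LYP-D3(BJ)/def2-SVP in the gas phase was 0.4 kcal/mol too low, which counts as a hit.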